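`CS[C:8](=[S:5])[O:7][CH2:3][C@@H:6](C)C(F)(F)F`

Start with the ring of six atoms in which the bonds change: H6, C6, C3, O7, C8 and S5. Trace it with your finger, from S5 over C8 to O7, on to C3 and C6, and across H6 back to S5. Here is the reaction as drawn: `CS[C:8](=[S:5])[O:7][CH2:3][C@@H:6](C)C(F)(F)F>>CS[C:8]([SH:5])=[O:7].C[C:6](C(F)(F)F)=[CH2:3]`. As drawn, from left to right, this step is a Chugaev elimination.

Now walk round the reactant with me. C8 carries the doubly bonded sulfur S5, a second sulfur with a methyl group on it, and the oxygen O7. O7 links C8 to the methylene carbon C3, and C3 is joined to C6. C6 holds H6, a methyl group and the trifluoromethyl group. On the left of the arrow you can see C8-S5, O7-C8, C3-O7, C6-C3 and H6-C6 as drawn bonds. H6-S5 is the link that the ring still lacks. Compare the two sides and you can name the changes yourself. H6 moves from C6 to S5, so H6-S5 forms and H6-C6 breaks. C3-O7 breaks as well, and that gives you two molecules, `CS[C:8](=[O:7])[SH:5]` and `[CH2:3]=[C:6](C)C(F)(F)F`. In those drawn products, O7-C8 rises to a double bond, C6-C3 rises to a double bond, and C8-S5 drops to a single bond.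

Two conventions before we walk the path. The level is B3LYP-D3(BJ)/def2-SVP in the gas phase and the energies are given in electronic energy, unless something else is named; a barrier is counted from the minimum at the reactant end of the path. The bond orders are of Wiberg's kind, in the IAO basis. The path has a single stage.

Where does the transition state lie? The transition state lies at 69% of the stretch of the path in which the bonds change. Look there at H6, between C6 and S5, and at C3-O7: 69% into the stretch of the path in which the bonds change, the electronic energy at B3LYP-D3(BJ)/def2-SVP in the gas phase stands at 40.6 kcal/mol above the minimum at the reactant end of the path; H6-S5 is 1.73 Å long (bond order 0.39), H6-C6 is 1.28 Å long (0.51), C3-O7 is 2.00 Å long (0.36). How high is the barrier? The calculation gives a 40.6 kcal/mol barrier in electronic energy above the minimum at the reactant end of the path at B3LYP-D3(BJ)/def2-SVP in the gas phase. Beside it stands a 45.8 kcal/mol barrier in electronic energy above the minimum at the reactant end of the path at ωB97M-V/def2-TZVP//B3LYP-D3(BJ)/def2-SVP in the gas phase. How far have the three forming and breaking bonds come at the transition state? The three forming and breaking bonds have made 48% of their change in bond order at the transition state, on average: by that measure (under 40% early, over 60% late) it is central; where it lies on the way, in per cent of the stretch, is another measure.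

Now stay with H6 and S5, and keep your eye on C3-O7: 99% into the stretch of the path in which the bonds change, the electronic energy at B3LYP-D3(BJ)/def2-SVP in the gas phase stands at 22.8 kcal/mol above the minimum at the reactant end of the path; H6-S5 is 1.35 Å long (bond order 0.92), H6-C6 is 1.98 Å long (0.04), C3-O7 is 2.33 Å long (0.05). Mind you, at 99% of that stretch the path is not yet at its end: the energy there lies 14.3 kcal/mol above the minimum at the product end of the path. The step as a whole has an 8.5 kcal/mol reaction energy in electronic energy between the minima at the two ends of the path at B3LYP-D3(BJ)/def2-SVP in the gas phase.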